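The forecaster thought of the bridge before anything else. I look at the same drawing: `O=[C:4]1[C@@H:1]2C[C@@H](c3ccc(Br)cc3)[C@@H:9]([CH:5]=[CH:3]2)[O:7]1>>O=[C:4]=[O:7].Brc1ccc([C@@H]2C[CH:1]=[CH:3][CH:5]=[CH:9]2)cc1`.

I read it atom by atom. The carbon ring is six-membered, and a bromophenyl group hangs on it. Going round it I pass C1, C3, C5, C9, then the carbon with the bromophenyl group, then a methylene. C3 and C5 share the one double bond of that ring. C4 carries the carbonyl oxygen and sits on C1. O7 sits on C9. C4 and O7 are bonded to each other. That makes a two-atom bridge across the ring, with C1 and C9 as bridgeheads. On the right side of the arrow the bridge is gone. Two bonds break, C1-C4 and C9-O7. C1-C3 rises to a double bond. C5-C9 rises to a double bond. C3-C5 drops to a single bond. O7-C4 rises to a double bond in the carbon dioxide. I commit to that reading.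

The step drawn here, read from left to right, is a retro-Diels-Alder loss of carbon dioxide from the bicyclic adduct of a 2-pyrone and an alkene.

Now the forecaster's reasoning, before any number. The forecaster reasoned that the two breaking bonds would differ. It argued that the lone pairs on O7 would assist the stretching of C9-O7. It pictured a stable carbonyl-rich piece leaving, and it concluded that C9-O7 should be further along than C1-C4. The forecaster guessed one stretched distance for C1-C4. It expected a still greater stretch at C9-O7. The forecaster thought the emerging diene would help lower the cost. It expected the loss of carbon dioxide here to need heat, and it judged the barrier from that. The forecaster judged that the saddle point would sit roughly midway between the two ends. It reasoned that the breaking bonds would be stretched a good deal by then; the diene would not yet be planar, and the carbon dioxide would not yet be linear.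

Now the calculation. I start with the carbon-carbon bond. The reactant has a C1-C4 distance of 1.53 Å at the reactant end of the path. The optimised saddle point has a C1-C4 distance of 1.78 Å at the transition state. The forecast of 2.08 Å for C1-C4 was 0.30 Å too long.

I go on to the carbon-oxygen bond. The same two structures give a C9-O7 distance of 1.45 Å at the reactant end of the path and a C9-O7 distance of 2.20 Å at the transition state. The forecast of 2.25 Å for C9-O7 was 0.05 Å too long, which counts as a hit.

Is this structure a real saddle point? It has a single imaginary frequency of 496i cm-1. C1-C4 makes up 63% of the stretching of the two breaking bonds in the imaginary mode; C9-O7 makes up 37% of the stretching of the two breaking bonds in the imaginary mode. The path has a single stage.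

I turn to bond orders and charges. The bond orders are of Wiberg's kind, in the IAO basis and the charges are IAO charges, at B3LYP-D3(BJ)/def2-SVP. The two breaking bonds stand at a C1-C4 bond order of 0.60 at the transition state and a C9-O7 bond order of 0.26. On the ring I read a C1-C3 bond order of 1.27, a C3-C5 bond order of 1.45 and a C5-C9 bond order of 1.43. The leaving unit has an O7-C4 bond order of 1.51. O7 carries a charge of -0.34 e on O7 at the reactant end of the path and a charge of -0.45 e on O7 at the transition state.

How far has each breaking bond come? C1-C4 has covered 36% of the way to its product bond order, and C9-O7 has covered 71% of the way to its product bond order. At the transition state, C9-O7 is further along than C1-C4. Along the path C9-O7 changes before C1-C4. The two breaking bonds have made 54% of their change in bond order on average at the transition state. On the place of the saddle point between the two ends, the blind forecast that the transition state would be central holds: the transition state is central.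

Energy is the remaining question. The level is PBE0-D3(BJ)/def2-SVP//B3LYP-D3(BJ)/def2-SVP in the gas phase and the energies are given in electronic energy, unless something else is named; a barrier is counted from the minimum at the reactant end of the path. The balance of the step is a -0.4 kcal/mol reaction energy in electronic energy between the minima at the two ends of the path at PBE0-D3(BJ)/def2-SVP//B3LYP-D3(BJ)/def2-SVP in the gas phase. The climb comes out as a 36.9 kcal/mol barrier in electronic energy above the minimum at the reactant end of the path at PBE0-D3(BJ)/def2-SVP//B3LYP-D3(BJ)/def2-SVP in the gas phase. The blind forecast of 33.0 kcal/mol for the barrier in electronic energy above the minimum at the reactant end of the path at PBE0-D3(BJ)/def2-SVP//B3LYP-D3(BJ)/def2-SVP in the gas phase was 3.9 kcal/mol too low.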